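A: Start with the groups in `FC(F)(F)c1cccc([C:2](=[O:8])/[CH:5]=[C:3](/C(F)(F)F)[O:6][SiH3:7])c1>>FC(F)(F)c1cccc(/[C:2]([O:8][SiH3:7])=[CH:5]/[C:3](C(F)(F)F)=[O:6])c1`. C2 carries a phenyl ring, and that ring bears a trifluoromethyl group meta to C2. C3 carries a second trifluoromethyl group, and C5, between them, carries one hydrogen.

B: And the oxygens?

A: O8 is the carbonyl oxygen on C2. O6 stands on C3 and bears Si7, a silicon with three hydrogens. The left side of the arrow is therefore a ketone at C2, joined through C5 to a silyl enol ether at C3.

B: Which other atom can take the silyl group?

A: Read along the chain: O8, C2, C5, C3, O6. Both ends of it are oxygens, and the C5-C3 double bond as drawn has C2 and O6 cis.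

B: What does the right side of the arrow have at those two ends?

A: There Si7 stands on O8, and O6 is a carbonyl oxygen on C3. The ketone carbon now bears the trifluoromethyl group, and the silyl enol ether carbon bears the phenyl ring.

B: Does anything leave the molecule?

A: Nothing does. Both sides have the same atoms and the same carbon skeleton. In the product the carbonyl stands at C3-O6 and the carbon-carbon double bond at C2-C5.

B: And the substituents?

A: No bond to either trifluoromethyl group or to the phenyl ring changes. The silyl group passes from one oxygen of the chain to the other in one step.

B: No structure was relaxed in a solvent: each number there rests on single points at the gas-phase geometries and is set against the gas phase; energies are electronic, at B3LYP-D3(BJ)/def2-SVP, the barrier counted from the minimum at the reactant end of the path; 0.5 kcal/mol or less counts as about the same.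

A: The calculation gives the passage of Si7 from O6 to O8 a barrier of 6.5 kcal/mol in the gas phase.

B: With the conductor-like model, acetonitrile lowers the barrier by 1.2 kcal/mol; toluene lowers it by 0.6 kcal/mol.

A: With SMD, acetonitrile lowers the barrier by 1.4 kcal/mol; toluene lowers it by 0.5 kcal/mol: the second counts as about the same as in the gas phase.

B: For each solvent the two continuum models, the conductor-like one and SMD, give barriers within 0.5 kcal/mol of each other.

A: By charge is meant the IAO charge. The labelled atoms are the silicon Si7, the oxygens O6 and O8, and the chain carbons C2, C3 and C5: O8-Si7 forms, O6-Si7 breaks, C2-C5 rises to a double bond, C3-O6 rises to a double bond, O8-C2 drops to a single bond and C5-C3 drops to a single bond.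

B: At the transition state the labelled atoms bear about as much charge, signs aside, as at the reactant end of the path. Of every 100 steps computed alike whose labelled atoms bear about as much charge, signs aside, at the transition state, acetonitrile in the conductor-like model lowers the barrier in 46, leaves it about the same in 36 and raises it in 18: this step is one of the 46 with the lower barrier; in SMD acetonitrile lowers this step's barrier.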